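`CO[CH:6]=[C:4]=O.FC(F)(F)C=[C:2]=[O:9]`

Question: which bonds change as the two molecules below combine, and how large a correction applies to the barrier of this step?

Read off the drawing, a methoxy group and one hydrogen sit on C6, next to C4, and a trifluoromethyl group and one hydrogen sit on the unlabelled carbon next to C2: `CO[CH:6]=[C:4]=O.FC(F)(F)C=[C:2]=[O:9]>>CO[C@H:6]1[C:4](=O)[O:9]/[C:2]1=C\C(F)(F)F`.

As drawn, from left to right, this step is a [2+2] cycloaddition of two ketenes to a 4-alkylidene beta-lactone (the diketene type).

The methoxy-bearing ketene has C6 double-bonded to C4, and C4 double-bonded to an unlabelled oxygen. C4 is therefore the middle carbon of that ketene and C6 its end carbon. The other ketene has C2 double-bonded to O9 and, on its opposite side, to the unlabelled carbon that bears the trifluoromethyl group. C2 is its middle carbon and O9 its end oxygen.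

Two bonds form, and each joins an atom of one ketene to an atom of the other. C6-C2 forms, a new carbon-carbon bond. C4-O9 forms, a new carbon-oxygen bond. C6-C4 drops to a single bond, and C2-O9 drops to a single bond. The double bond from C4 to its unlabelled oxygen is drawn on both sides of the reaction, as is the double bond from C2 to the unlabelled carbon.

The product holds a new four-membered ring. In it, C4 is a carbonyl carbon bonded to O9, and C2 carries the exocyclic double bond to the carbon with the trifluoromethyl group. C6 keeps its methoxy group and its hydrogen and is now a stereocentre; the drawing fixes its configuration and the arrangement about the exocyclic double bond.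

In this class two molecules meet at the saddle point; level, geometries and harmonic frequencies: B3LYP-D3(BJ)/def2-SVP; ideal gases, 298.15 K, 1 atm each; barriers count from the separated molecules. The Gibbs free energy of activation is the electronic barrier plus the changes in zero-point energy and thermal enthalpy, plus the entropy term, which is minus the temperature times the change in entropy. The barrier goes from 8.8 kcal/mol in electronic energy to 22.1 kcal/mol in free energy: by +13.3 kcal/mol. By itself the entropy term is +12.4 kcal/mol: two molecules that moved freely are one unit at the saddle point, and that motion is now vibration. Over 272 counted reactions of the class: a median of +14.0 kcal/mol, +13.1 kcal/mol to +14.9 kcal/mol for four in five; here it lies inside that range. For a further reaction of the class: its electronic barrier plus 14.0 kcal/mol, margin 0.9 kcal/mol: enough in at least four of five counted reactions. This reaction's own sum, 22.8 kcal/mol, misses the computed 22.1 kcal/mol by 0.7 kcal/mol: inside the margin.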